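Which groups sit on the reacting atoms? The reaction as drawn is `Clc1ccc(/[CH:2]=[S+:8]/[O-:4])cc1.C[C:9]#[CH:3]>>C[C:9]1=[CH:3][C@H:2](c2ccc(Cl)cc2)[S:8][O:4]1`. C2 carries one hydrogen and a para-chlorophenyl ring, and it is doubly bonded to S8. S8 bears a positive formal charge and a single bond to O4, and O4 bears a negative formal charge. In propyne, C3 is the terminal alkyne carbon with its hydrogen, and C9 carries the methyl group.

Which atoms can join? The chain C2, S8, O4 has two ends, C2 and O4, and the triple bond offers two carbons, C3 and C9. Two bonds form: C2-C3 and O4-C9. Each end of the chain meets one alkyne carbon, so a ring closes.

Which way round does propyne enter? The terminal carbon C3 joins C2, the carbon that bears the aryl ring. C9, with its methyl group, joins O4. The methyl group thus stands on the ring carbon bound to oxygen, the aryl ring stands on the ring carbon bound to sulfur, and C3 lies between these two carbons.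

What becomes of the old bonds? C2-S8 drops to a single bond, and C3-C9 drops to a double bond. The product `C[C:9]1=[CH:3][C@H:2](c2ccc(Cl)cc2)[S:8][O:4]1` bears no formal charge on S8 or O4. Its ring runs through C2, C3, C9, O4 and S8 and holds one double bond. C2 now has four different neighbours, and it is drawn as a stereocentre with one configuration.

What shape does the step pass through? At the saddle point the reacting atoms form a ring of five atoms.

How high is that saddle point?

Each number in a solvent rests on single points at the gas-phase geometries, in electronic energy at B3LYP-D3(BJ)/def2-SVP, and is set against the gas phase; the barrier is counted from the complex of the two partners; up to 0.5 kcal/mol counts as about the same. The calculation finds for this step a barrier of 17.2 kcal/mol in the gas phase.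

For acetonitrile, the conductor-like model raises the barrier by 1.0 kcal/mol; SMD raises it by 0.2 kcal/mol: the second counts as about the same as in the gas phase. For toluene, the conductor-like model raises the barrier by 0.6 kcal/mol; SMD lowers it by 0.2 kcal/mol: the second counts as about the same as in the gas phase. Acetonitrile and toluene leave the barrier about where the other does, 0.4 kcal/mol apart, both in the conductor-like model.

Charges are IAO charges. The labelled atoms are C2, S8 and O4 of the chain and C3 and C9 of the alkyne, where C2-C3 and O4-C9 form, C2-S8 drops to a single bond and C3-C9 drops to a double bond, while O4-S8 is drawn single on both sides. The labelled atoms bear 0.26 e less charge, whatever its sign, at the transition state than at the reactant end of the path. Take 100 steps computed alike whose labelled atoms bear over 0.10 e less charge, signs aside, at the transition state: acetonitrile in the conductor-like model lowers the barrier in 31 of them, leaves it about the same in 35 and raises it in 34; this step is among the 34 with the higher barrier; in SMD acetonitrile leaves this step's barrier about the same.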